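How does this ring lose two hydrogens, and how high is the climb on the way there?

That is a good one to walk through slowly, so let us start at the reactant end of the path, with the ring exactly as drawn and every bond in its place. Here is the reaction: `CN1[CH2:6][CH:4]=[C:9](C[Si](C)(C)C)[CH2:5]1>>Cn1[cH:6][cH:4][c:9](C[Si](C)(C)C)[cH:5]1.[H][H]`. The step drawn here, read from left to right, is a loss of dihydrogen from a five-membered ring (a 1,4-elimination across the ring).

Read the left side atom by atom. The ring has five members: the nitrogen, then C6, C4, C9 and C5, and back to the nitrogen. The nitrogen carries a methyl group. C4 and C9 share the one double bond of the ring. C9 also bears a methylene group, and that methylene is attached to a trimethylsilyl group. C6 and C5 are the two saturated ring carbons, each bonded to the nitrogen. Each of them carries two hydrogens, and we will follow one on each: H6 on C6 and H5 on C5.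

Now read the right side, `Cn1[cH:6][cH:4][c:9](C[Si](C)(C)C)[cH:5]1` and `[H][H]`. The ring keeps its five atoms, the methyl group and the silyl-bearing methylene stay where they were, and H6 and H5 now make up one molecule of dihydrogen. From the two drawings you can list what must change. H6-C6 breaks. C5-H5 breaks. H6-H5 forms as a new bond. Inside the ring, C6-C4 rises to a double bond, C9-C5 rises to a double bond, and C4-C9 drops to a single bond.

Three questions stay open. Where along the path does the transition state lie? Do the carbon-hydrogen bonds and the new H6-H5 bond change together or one after the other? And how high is the barrier?

To follow the answers you need two conventions. Barriers are counted from the minimum at the reactant end of the path; unless something else is named they are given in electronic energy, in the gas phase, at B3LYP-D3(BJ)/def2-SVP. Bond orders are Wiberg bond orders in the IAO basis.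

Now keep your eye on three bonds: H6-H5, H6-C6 and C5-H5. Begin close to the start of the stretch in which the bonds change, and look at how H6 and H5 stand toward each other and toward their carbons. 4% into the stretch of the path in which the bonds change, the electronic energy at B3LYP-D3(BJ)/def2-SVP in the gas phase stands at 21.1 kcal/mol above the minimum at the reactant end of the path; H6-H5 is 1.67 Å long (bond order 0.05), H6-C6 is 1.20 Å long (0.85), C5-H5 is 1.20 Å long (0.84).

Next comes the top of the climb. Where is it? The transition state lies at 35% of the stretch of the path in which the bonds change. Judged by how far the bond changes have come, the transition state is central. The transition state carries a barrier in electronic energy above the minimum at the reactant end of the path at B3LYP-D3(BJ)/def2-SVP in the gas phase that comes to 44.6 kcal/mol. Beside that stands a barrier in electronic energy above the minimum at the reactant end of the path at ωB97M-V/def2-TZVP//B3LYP-D3(BJ)/def2-SVP in the gas phase that comes to 47.0 kcal/mol.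

Then your second question, the order of the changes. Along the path the bonds change in one stage. Along the path H6-C6 and C5-H5 change together. At the transition state, H6-C6 and C5-H5 are about equally far along. Along the path H6-C6 and H6-H5 change together, and along the path C5-H5 and H6-H5 change together.

What do the three bonds look like beyond the transition state? Look at the distance between the two hydrogens and at the hold of each carbon on its hydrogen. 51% into the stretch of the path in which the bonds change, the electronic energy at B3LYP-D3(BJ)/def2-SVP in the gas phase stands at 38.7 kcal/mol above the minimum at the reactant end of the path; H6-H5 is 0.90 Å long (bond order 0.67), H6-C6 is 1.68 Å long (0.24), C5-H5 is 1.69 Å long (0.24).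

Take one more look at the two hydrogens and their carbons, toward the close of the stretch in which the bonds change. 96% into that stretch the energy stands at 15.1 kcal/mol; H6-H5 is 0.77 Å long (bond order 0.92), H6-C6 is 2.14 Å long (0.05), C5-H5 is 2.13 Å long (0.05). At 96% of that stretch the path is not yet at its end: the energy there lies 11.4 kcal/mol above the minimum at the product end of the path. The step as drawn has a reaction energy in electronic energy between the minima at the two ends of the path at B3LYP-D3(BJ)/def2-SVP in the gas phase that comes to 3.7 kcal/mol.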